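Note to self, groups at the reacting atoms as drawn in `C/[N+:3]([O-:1])=[CH:2]/C#N.CCN(C)[C:7]#[N:8]>>CCN(C)[C:7]1=[N:8][C@H:2](C#N)[N:3](C)[O:1]1`: a cyano group sits on C2, a methyl group sits on N3, and an amino nitrogen carrying an ethyl and a methyl group sits on C7.

As drawn, from left to right, this step is a 1,3-dipolar cycloaddition of a nitrone to a cyano group.

The left side holds two molecules. In the nitrone, N3 carries the formal plus charge, O1 carries the formal minus charge, and C2-N3 is drawn as a double bond. The partner is a cyanamide whose reacting part is the triple bond N8-C7. The right side holds one neutral molecule built on a ring of five atoms.

Two bonds form. The new bond C2-N8 joins the nitrone carbon to the nitrogen of the partner's cyano group, and the new bond O1-C7 joins the nitrone oxygen to the carbon of that group. C2-N3 drops to a single bond. N8-C7, triple on the left, is drawn as a double bond on the right, and it lies in the ring. The formal charges on N3 and O1 are gone from the product. C2 is a stereocentre on the right, drawn with one configuration, and its hydrogen and cyano group are the two substituents outside the ring.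

Throughout this class two molecules become one; both reaction energies are differences between the separate, relaxed molecules of the two sides, product side less reactant side; the level is B3LYP-D3(BJ)/def2-SVP in the gas phase, for geometries and harmonic frequencies too; 298.15 K, every species an ideal gas at 1 atm; the entropy term means minus the temperature times the entropy of the product side less that of the reactant side, so lost entropy shows as a plus.

For this step the calculation gives a reaction energy of -32.2 kcal/mol in electronic energy and of -15.1 kcal/mol in free energy: its correction is +17.1 kcal/mol.

Two molecules end as one, so free motion has turned into vibration: the entropy term alone comes to +14.6 kcal/mol; beside the entropy term stands +2.5 kcal/mol of zero-point energy and thermal enthalpy.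

Taking every class together, over 30,148 computed steps in which two molecules become one, none larger than 28 non-hydrogen atoms, the corrections have their median at +18.1 kcal/mol; +16.0 kcal/mol to +19.8 kcal/mol holds four in five; so the rule by the count of molecules reads, for a step of no known class: its electronic reaction energy plus 18.1 kcal/mol, with 2.1 kcal/mol as the margin. That margin comes from the classes counted, most of them cycloadditions, and does not hold for every class: many steps that join two molecules add only about 15 kcal/mol.

Within the class, over 69 counted steps, the correction has its median at +16.5 kcal/mol; +15.8 kcal/mol to +17.2 kcal/mol holds four of five; this step lies inside that range.

Knowing the class sharpens the estimate: add 16.5 kcal/mol to the electronic reaction energy of a further step to reach the one in free energy, margin 0.7 kcal/mol, and at least four in five of the counted corrections lie that near the median; what the margin covers is the correction's spread, not the error of a reaction energy.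

Here the rule by the count of molecules yields -14.1 kcal/mol and the calculation -15.1 kcal/mol: a gap of 1.0 kcal/mol, inside that rule's margin of 2.1 kcal/mol.

Worked with the class's median, -32.2 kcal/mol plus 16.5 kcal/mol comes to -15.7 kcal/mol, which lies 0.6 kcal/mol from the computed -15.1 kcal/mol, inside the class's margin of 0.7 kcal/mol; here the class's rule comes nearer.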